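`COCS[C:1]([O:9][CH2:4][CH:8]=[CH2:5])=[S:2]`

Which bonds are new and which are gone across the step drawn here, and between which atoms?

The reacting carbon C1 carries a methoxymethylthio group, and the three-carbon allyl chain C4, C8, C5 carries no substituent, in the step `COCS[C:1]([O:9][CH2:4][CH:8]=[CH2:5])=[S:2]>>COCS[C:1](=[O:9])[S:2][CH2:5][CH:8]=[CH2:4]`. As drawn, from left to right, this step is a [3,3] rearrangement of an O-allylic thiono compound to the S-allylic thiolo compound, drawn as one step. The reactant is a dithiocarbonate with a thiocarbonyl sulfur, S2, and a singly bonded oxygen, O9; the allyl chain is attached to O9 through its methylene carbon C4, and its double bond lies between C8 and the terminal carbon C5. The product is a dithiocarbonate too, with a carbonyl oxygen, O9, and S2 as a singly bonded sulfur; the allyl chain is attached to S2 through C5, and its double bond lies between C8 and the terminal carbon C4. One bond forms and one breaks: S2-C5 forms, a new carbon-sulfur single bond, and O9-C4 breaks. At the central carbon, C1-O9 rises to a double bond and S2-C1 drops to a single bond. In the chain, C4-C8 rises to a double bond and C8-C5 drops to a single bond.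

A reaction energy here is the product side's energy less the reactant side's, taken between the reactant and the product, each at its lowest located minimum; everything here is at B3LYP-D3(BJ)/def2-SVP in the gas phase, the geometries and harmonic frequencies too; in this class one molecule becomes another; free energies are for ideal gases at 298.15 K, each species at 1 atm. This step's reaction energy is -14.9 kcal/mol in electronic energy and -15.7 kcal/mol in free energy: a correction of -0.8 kcal/mol. The number of molecules stays the same, so translation and nearly all rotation carry over: the entropy term alone comes to -0.4 kcal/mol; the rest of the correction, -0.4 kcal/mol, is zero-point energy and thermal enthalpy. Class aside, over 14,077 computed steps in which one molecule becomes another, none larger than 26 non-hydrogen atoms, around a median of 0.0 kcal/mol, four in five of the corrections lie from -1.7 kcal/mol to +2.8 kcal/mol; a step of an unknown class can go by its electronic reaction energy alone, give or take 2.8 kcal/mol. In this class by itself 344 steps are counted: a median correction of -1.0 kcal/mol, with four in five from -1.8 kcal/mol to -0.2 kcal/mol; this step's own correction lies inside that range. The class's rule gives a further step's reaction energy in free energy as its electronic reaction energy less 1.0 kcal/mol, give or take 0.8 kcal/mol (how far that range reaches from its median); both margins are on the correction between the two kinds of energy, neither on the level's own error. On this step the coarser rule adds nothing: -14.9 kcal/mol against -15.7 kcal/mol computed, 0.8 kcal/mol apart, inside the coarser rule's margin of 2.8 kcal/mol. By the class's median, -14.9 kcal/mol less 1.0 kcal/mol, the estimate for this step is -15.9 kcal/mol: a gap of 0.2 kcal/mol to the computed -15.7 kcal/mol, inside the class's margin of 0.8 kcal/mol; of the two the class's rule lands nearer.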